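`COCS(=O)(=O)[N:7]=[S@:4](C)[CH2:1][CH:8]=[CH2:6]`

Start with what sits around the reacting atoms. Sulfur S4 carries a methyl group and an allyl group, attached through its methylene end C1, and as drawn it has a double bond to N7. N7 carries a sulfonyl group with a methoxymethyl tail. The alkene at the far end of the allyl group is made up of C8 and C6.

Written out, the step is `COCS(=O)(=O)[N:7]=[S@:4](C)[CH2:1][CH:8]=[CH2:6]>>COCS(=O)(=O)[N:7]([CH2:6][CH:8]=[CH2:1])[S:4]C`. The step drawn here, read from left to right, is a [2,3] rearrangement of an allyl sulfilimine to an N-allyl sulfenamide. Reading the two sides, C6-N7 forms and C1-S4 breaks, while C6-C8 and S4-N7 each drop to a single bond and C8-C1 rises to a double bond.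

The forecaster reasoned that the sulfur-nitrogen link in the reactant was a dipolar ylide and that N7 was already placed to attack C6. The forecaster expected the sulfonyl group to make N7 a less eager nucleophile and to raise the barrier somewhat. The forecaster reasoned that the same group should also stabilise the partial negative charge on N7, but mistakenly took that charge to be building, when it is already present in the ylide and diminishes over the step. The forecaster reasoned that the step would trade a carbon-sulfur bond for a stronger carbon-nitrogen bond. The forecaster thought that a normal sulfenamide link would replace high-energy ylide bonding at sulfur and that both changes would favour the product. The forecaster expected a clearly exothermic step with the alkene merely shifting position.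

Now for the energies. For everything that comes next, unless the sentence names something else, read every energy as electronic energy at ωB97M-V/def2-TZVP on geometries from B3LYP-D3(BJ)/def2-SVP in the gas phase and every barrier as measured from the reactant at its lowest located minimum. The climb to the saddle point comes out as a 20.6 kcal/mol barrier in electronic energy above the reactant at its lowest located minimum at ωB97M-V/def2-TZVP//B3LYP-D3(BJ)/def2-SVP in the gas phase. The blind forecast of 22.0 kcal/mol for the barrier in electronic energy above the reactant at its lowest located minimum at ωB97M-V/def2-TZVP//B3LYP-D3(BJ)/def2-SVP in the gas phase lies 1.4 kcal/mol over the calculated value and counts as a hit.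

Another starting point is the minimum at the reactant end of the path, which carries a 20.6 kcal/mol barrier in electronic energy above the minimum at the reactant end of the path at ωB97M-V/def2-TZVP//B3LYP-D3(BJ)/def2-SVP in the gas phase.

The same geometries can also be read at other levels. The barrier in electronic energy above the reactant at its lowest located minimum in the gas phase, always with the saddle point and the minima on both sides as optimised at B3LYP-D3(BJ)/def2-SVP, comes to 8.6 kcal/mol at B3LYP-D3(BJ)/def2-SVP, 19.5 kcal/mol at M06-2X/def2-TZVP, 16.2 kcal/mol at ωB97X-D/6-311+G(d,p), 20.7 kcal/mol at ωB97X-D/def2-TZVP and 20.6 kcal/mol at ωB97M-V/def2-TZVP. Each of these can be set against the level that made the geometries. From B3LYP-D3(BJ)/def2-SVP to M06-2X/def2-TZVP//B3LYP-D3(BJ)/def2-SVP the barrier, counted from the reactant at its lowest located minimum, rises by 10.9 kcal/mol; both barriers are in electronic energy in the gas phase. In the same comparison, from B3LYP-D3(BJ)/def2-SVP to ωB97X-D/6-311+G(d,p)//B3LYP-D3(BJ)/def2-SVP the barrier, counted from the reactant at its lowest located minimum, rises by 7.6 kcal/mol; both barriers are in electronic energy in the gas phase. Last in that comparison, from B3LYP-D3(BJ)/def2-SVP to ωB97X-D/def2-TZVP//B3LYP-D3(BJ)/def2-SVP the barrier, counted from the reactant at its lowest located minimum, rises by 12.1 kcal/mol; both barriers are in electronic energy in the gas phase.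

Solvent comes last. At B3LYP-D3(BJ)/def2-SVP, in electronic energy, a conductor-like polarizable continuum model of toluene in place of the gas phase raises the barrier, counted from the reactant at its lowest located minimum, by 2.1 kcal/mol, and at B3LYP-D3(BJ)/def2-SVP, in electronic energy, the SMD (solvation model based on density) continuum model of toluene in place of the gas phase raises the barrier, counted from the reactant at its lowest located minimum, by 1.4 kcal/mol. Moving to the other solvent, at B3LYP-D3(BJ)/def2-SVP, in electronic energy, a conductor-like polarizable continuum model of acetonitrile in place of the gas phase raises the barrier, counted from the reactant at its lowest located minimum, by 4.1 kcal/mol, and at B3LYP-D3(BJ)/def2-SVP, in electronic energy, the SMD (solvation model based on density) continuum model of acetonitrile in place of the gas phase raises the barrier, counted from the reactant at its lowest located minimum, by 3.6 kcal/mol.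

That leaves where the step leads. The path closes with a reaction energy of -13.6 kcal/mol in electronic energy between the minima at the two ends of the path at ωB97M-V/def2-TZVP//B3LYP-D3(BJ)/def2-SVP in the gas phase. The same path also has a reaction energy of -24.5 kcal/mol in electronic energy between the minima at the two ends of the path at B3LYP-D3(BJ)/def2-SVP in the gas phase. The two species show a reaction energy of -16.5 kcal/mol in electronic energy between the reactant and the product, each at its lowest located minimum at ωB97M-V/def2-TZVP//B3LYP-D3(BJ)/def2-SVP in the gas phase. The blind forecast of -20.0 kcal/mol for the reaction energy in electronic energy between the reactant and the product, each at its lowest located minimum at ωB97M-V/def2-TZVP//B3LYP-D3(BJ)/def2-SVP in the gas phase lies 3.5 kcal/mol under the calculated value.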